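Start with what sits where in the drawing: `[CH3:6][OH:7].C[C:3](C)=[N:1]c1ccccc1Cl>>[CH2:6]=[O:7].C[CH:3](C)[NH:1]c1ccccc1Cl`. As drawn, from left to right, this step is an uncatalysed transfer of two hydrogens from an alcohol to an imine.

On the left stand two neutral molecules, and no atom on either side of the arrow carries a formal charge. The alcohol is methanol, `[CH3:6][OH:7]`. Its one carbon, C6, bears three hydrogens, one of them named H6, and is joined to the oxygen O7, which bears H7. The two hydrogens that leave this molecule therefore sit on neighbouring atoms, one on the carbon and one on the oxygen.

The imine is `C[C:3](C)=[N:1]c1ccccc1Cl`. Its carbon C3 carries two methyl groups and no hydrogen, and it is doubly bonded to the nitrogen N1. N1 carries no hydrogen either. Its remaining bond goes to a six-membered benzene ring, and the chlorine stands on the ring carbon next to the one bonded to N1. One end of the carbon-nitrogen double bond thus has two methyl groups on it, and the other end has the chlorinated ring.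

Four bonds to hydrogen are in play. On the methanol side, H6-C6 breaks and O7-H7 breaks. On the imine side, H6-C3 forms and H7-N1 forms, so the hydrogen from carbon goes to carbon and the hydrogen from oxygen goes to nitrogen. C6-O7 rises to a double bond, and C3-N1 drops to a single bond. The two other hydrogens on C6, the two methyl groups, the ring and its chlorine keep all their bonds.

On the right stands formaldehyde, `[CH2:6]=[O:7]`, with its new carbon-oxygen double bond, and the amine `C[CH:3](C)[NH:1]c1ccccc1Cl`, in which C3 now bears the former H6 and N1 now bears the former H7.

In this class two molecules meet at the saddle point; level, geometries and harmonic frequencies: B3LYP-D3(BJ)/def2-SVP; ideal gases, 298.15 K, 1 atm each; barriers count from the separated molecules. Added here are the changes in zero-point energy and thermal enthalpy and the entropy term, which is minus the temperature times the change in entropy. 19.2 kcal/mol in electronic energy, 31.4 kcal/mol in free energy: a correction of +12.2 kcal/mol. By itself the entropy term is +14.3 kcal/mol: two molecules that moved freely are one unit at the saddle point, and that motion is now vibration. In the 76 reactions counted for this class the median correction is +10.6 kcal/mol, four in five from +10.0 kcal/mol to +12.3 kcal/mol; here it lies inside that range. A margin of 1.7 kcal/mol around the electronic barrier plus 10.6 kcal/mol took in at least four in five of these reactions: keep it for a further reaction. Here: 19.2 kcal/mol plus 10.6 kcal/mol makes 29.8 kcal/mol, against 31.4 kcal/mol computed: 1.6 kcal/mol apart, inside the margin. With the geometries unchanged, a better level, ωB97M-V/def2-TZVP, gives this step an electronic barrier of 31.1 kcal/mol.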